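Which bonds have to be made and broken in `Brc1ccc([N+:9]([CH-:6][CH:2]=[CH2:1])=[CH2:7])cc1>>Brc1ccc([N:9]2[CH:6]=[CH:2][CH2:1][CH2:7]2)cc1`, and what stands on each side of it?

The step drawn here, read from left to right, is a 1,5-electrocyclisation of a C-vinyl azomethine ylide.

C7-C1 is the one bond to be made, a new single bond between two methylene ends. No pair of bonded atoms comes apart outright: what has to be broken is the second link of two double bonds. N9-C7 drops to a single bond, C2-C1 drops to a single bond, and C6-C2 rises to a double bond. On the left stands the open-chain ylide. N9 carries a formal positive charge, is double-bonded to the methylene carbon C7, and is single-bonded to C6, which carries a formal negative charge and one hydrogen. C6 is bonded to C2, a carbon with one hydrogen, and C2 is double-bonded to the terminal methylene carbon C1. N9 also bears a benzene ring with a bromine para to it. On the right stands a neutral molecule with a five-membered ring of N9, C6, C2, C1 and C7, and neither N9 nor C6 carries a formal charge.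

Only the level of the energy changes: the geometries are those of B3LYP-D3(BJ)/def2-SVP; by reaction energy is meant the difference between the reactant and the product, each at its lowest located minimum; all energies are electronic energies in the gas phase.

At B3LYP-D3(BJ)/def2-SVP this step's reaction energy is -43.2 kcal/mol; at B3LYP-D3(BJ)/def2-TZVP it is -40.2 kcal/mol; that is a shift of +3.0 kcal/mol.

Over 124 counted steps of this class, the median shift is +2.9 kcal/mol and eight of ten fall between +2.3 kcal/mol and +3.9 kcal/mol; this step is among those counted and lies inside that span.

Given a further step of the class, the class's rule gives its reaction energy at B3LYP-D3(BJ)/def2-TZVP as the one at B3LYP-D3(BJ)/def2-SVP plus 2.9 kcal/mol, with a margin of 1.0 kcal/mol, as far as that span reaches from the median; that margin is on the change of level alone.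

On this step: -43.2 kcal/mol plus 2.9 kcal/mol gives -40.3 kcal/mol; at B3LYP-D3(BJ)/def2-TZVP the calculation gives -40.2 kcal/mol, a gap of 0.1 kcal/mol, inside the margin.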